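Student: how do I get from these two drawings to a barrier and a saddle-point geometry?

The problem as it is set. Take the reaction `C[C:8](=O)[NH:4][C@@H:2](O)[CH:9](C)C>>[H]/[N:4]=[CH:2]\O.C[C:8](=O)[CH:9](C)C`. How high is the barrier, and how long are C9-C8, C2-C9 and N4-C8 at the transition state? The energies are electronic energies at B3LYP-D3/TZVP in the gas phase, each side as the set optimised it, each molecule on its own: the energies and the saddle point come from the RGD1 data set, which assigned the saddle point to this reaction with a trained classifier and reports no path followed from it at a DFT level. Ours are the bond orders (Wiberg, IAO basis) and the IAO charges, at B3LYP-D3(BJ)/def2-SVP on the set's geometries.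

Let us begin with the structures. In the reactant, N4 is bonded both to the acyl carbon C8 and to C2, and C2 bears a hydroxyl group and the isopropyl carbon C9. In the products, C9 is bonded to C8 in a ketone, while N4 and C2 remain bonded to each other in the other fragment. So C9-C8 forms, C2-C9 breaks and N4-C8 breaks. The reacting atoms C8, N4, C2 and C9 make a ring of four atoms at the transition state.

What would one say without a computer? The forecaster reasoned that a saturated carbon handed over within such a tight ring would have poor orbital overlap. It thought that nothing nearby would offer relief, so it expected a very costly climb. The forecaster argued that the hydroxyl group and the nitrogen lone pair could support a developing positive charge on C2. For the geometry, the forecaster pictured C9 bridging C2 and C8, so that its old bond should be strongly stretched. The forecaster assumed that the acyl group would stay anchored on nitrogen, so that the amide bond should be elongated to a lesser degree.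

Now the energies. The calculation gives a 93.7 kcal/mol barrier above the reactant. The blind forecast of 90.0 kcal/mol for the barrier was 3.7 kcal/mol too low. The two sides differ by a 27.9 kcal/mol reaction energy. The way back has a reverse barrier of 65.9 kcal/mol above the separate products.

Then the geometry. The optimised saddle point shows C9-C8 at 2.10 Å and C2-C9 at 2.42 Å and N4-C8 at 1.62 Å at the transition state. On the carbon-carbon bond that breaks, the forecast of 2.30 Å for C2-C9 was 0.12 Å too short, which counts as a hit. As for the amide bond: the forecast of 1.85 Å for N4-C8 was 0.23 Å too long.

In short: a barrier of 93.7 kcal/mol above the reactant at B3LYP-D3/TZVP; C9-C8 at 2.10 Å and C2-C9 at 2.42 Å and N4-C8 at 1.62 Å at the transition state.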